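Problem. A single molecule falls apart into two: `C=[C:2]([CH2:1]O)[CH:3](N)[CH:8]=O>>C=[C:2]=[CH:3]N.O=[CH:8][CH2:1]O`. How high is the barrier for this step, and what is the reaction energy between the two sides? The convention for the answer is this: barriers are counted from the reactant as the data set optimised it on its own; unless something else is named they are given in electronic energy, in the gas phase, at B3LYP-D3/TZVP. The energies are the RGD1 data set's own, at B3LYP-D3/TZVP; the set assigned the saddle point to this reaction with a trained classifier and reports no path followed from it at a DFT level; bond orders and charges are ours, at B3LYP-D3(BJ)/def2-SVP on the data set's geometries.

Solution. Begin with the drawn structures. The reactant `C=[C:2]([CH2:1]O)[CH:3](N)[CH:8]=O` has a carbon, C2, that carries a terminal methylene group by a double bond, the hydroxymethyl carbon C1, and the carbon C3. C3 bears the amino group and the aldehyde carbon C8. The products are the amino allene `C=[C:2]=[CH:3]N` and the hydroxy aldehyde `O=[CH:8][CH2:1]O`. Setting the two sides next to each other shows what has to change. C1-C2 breaks and C3-C8 breaks, while C1-C8 forms. C3-C2 rises to a double bond, which gives the allene its second double bond. The four atoms C1, C2, C3 and C8 make up a ring of four at the saddle point, so the hydroxymethyl group is handed from C2 to C8 inside a very small ring.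

How high should such a barrier be? The forecaster reasoned that a four-membered array would lack the orbital help of a wider cyclic array, and it reasoned that such a carbon shift should therefore be costly. It thought that the carbonyl carbon would ease the forming bond somewhat. It thought that the amino group on C3 and the double bond present at C2 would assist the cleavage. The forecaster argued that an allene should be a poor driving force, and that two carbon-carbon bonds would be given up for one new bond. It concluded that the barrier should sit where thermally forbidden alkyl shifts are found.

For this step the calculation gives a barrier in electronic energy at B3LYP-D3/TZVP in the gas phase (above the reactant as the data set optimised it on its own) that comes to 98.3 kcal/mol. On the height of the barrier: the blind forecast of 55.0 kcal/mol for the barrier in electronic energy at B3LYP-D3/TZVP in the gas phase (above the reactant as the data set optimised it on its own) came out 43.3 kcal/mol too low. The two sides differ as well, and the calculation gives a reaction energy in electronic energy at B3LYP-D3/TZVP in the gas phase (between the molecules of the two sides, each as the data set optimised it on its own) that comes to 29.4 kcal/mol. For the back reaction, the allene and the aldehyde meet a reverse barrier of 68.9 kcal/mol in electronic energy at B3LYP-D3/TZVP in the gas phase (above the separate products, each as the data set optimised it on its own).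

What does the four-membered ring look like at the saddle point? The forecaster expected the breaking bond C1-C2 to be stretched moderately beyond a normal single bond. It expected the forming bond C1-C8 to be somewhat longer than that, since it pictured the migration as early on the forming side.

The calculated geometry has lengths of 1.96 Å for C1-C8 and 1.71 Å for C3-C8 and 2.39 Å for C1-C2 at the transition state. On the forming bond: the forecast of 2.20 Å for C1-C8 came out 0.24 Å too long. On the bond from the hydroxymethyl carbon to C2: the forecast of 2.10 Å for C1-C2 came out 0.29 Å too short.

How far has each bond changed in that one picture? A word on definitions: bond orders are Wiberg bond orders in the IAO basis and charges are IAO charges, at B3LYP-D3(BJ)/def2-SVP on the data set's geometries. The calculation finds that C1-C2 stands at 78% of its change in bond order at the transition state, that C1-C8 stands at 52% of its change in bond order, and that C3-C8 stands at 32% of its change in bond order. For the two breaking bonds, the bond order of C1-C2 at the transition state, 0.22, is smaller than that of C3-C8, 0.65. The bond between C3 and C2 shows a C3-C2 bond order of 1.18 at the transition state. For the ring as a whole, on average the three forming and breaking bonds stand at 54% of their change in bond order, and the saddle point is central.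

In short: a barrier of 98.3 kcal/mol in electronic energy at B3LYP-D3/TZVP in the gas phase (above the reactant as the data set optimised it on its own); a reaction energy of 29.4 kcal/mol in electronic energy at B3LYP-D3/TZVP in the gas phase (between the molecules of the two sides, each as the data set optimised it on its own).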